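How much of the new ring bond exists at the top of the barrier in the step below, and how high is that barrier? The step, with labels on the reacting atoms, is `c1ccc([C:6](=[O:3])[N-:1][N+:4]#[C:9]c2ccccc2)cc1>>c1ccc(-[c:6]2[o:3][c:9](-c3ccccc3)[n:4][n:1]2)cc1`. The step drawn here, read from left to right, is a ring closure of an N-acyl nitrile imine to a 1,3,4-oxadiazole.

Which bonds have to form and which have to break, and which groups sit on the reacting atoms? On the left, C6 is a carbonyl carbon: it bears a phenyl group, is double-bonded to O3 and is single-bonded to N1, which carries the formal negative charge. N1 is joined to N4, which carries the formal positive charge and a triple bond to C9, and C9 bears another phenyl group. The product on the right holds a five-membered ring of one oxygen, two nitrogens and two carbons. One bond has to form, C9-O3, and none is drawn as breaking. The drawn bonds along the chain change as well: C6-O3 drops to a single bond, N1-C6 rises to a double bond, and C9-N4 is a triple bond on the left and a double bond on the right.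

Next comes the transition state. By bond order is meant the Wiberg bond order in the IAO basis, by charge the IAO charge, at B3LYP-D3(BJ)/def2-SVP. How long is C9-O3 there, how far has it come, and where do the bonds of the chain stand? The optimised saddle point has C9-O3 at 2.31 Å at the transition state, against C9-O3 at 1.36 Å at the product end of the path. The new bond appears as C9-O3 with a bond order of 0.21 at the transition state, and C9-O3 stands at 16% of its change in bond order. The bonds of the chain stand as C6-O3 with a bond order of 1.59, N1-C6 with a bond order of 1.21 and C9-N4 with a bond order of 2.20. Where between reactant and product does this structure lie? The saddle point is early, and the path runs in one stage.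

What happens to the charges at the two ends of the new bond on the way to this point? The carbon end has a charge of 0.10 e on C9 at the reactant end of the path and a charge of 0.19 e on C9 at the transition state. The oxygen end has a charge of -0.49 e on O3 at the reactant end of the path and a charge of -0.47 e on O3 at the transition state.

How high is the barrier, and where does the step end? Energies are given in electronic energy at ωB97M-V/def2-TZVP//B3LYP-D3(BJ)/def2-SVP in the gas phase, unless something else is named, and a barrier is counted from the minimum at the reactant end of the path. The calculation gives a barrier of 5.1 kcal/mol in electronic energy above the minimum at the reactant end of the path at ωB97M-V/def2-TZVP//B3LYP-D3(BJ)/def2-SVP in the gas phase. The step ends with a -40.9 kcal/mol reaction energy in electronic energy between the minima at the two ends of the path at ωB97M-V/def2-TZVP//B3LYP-D3(BJ)/def2-SVP in the gas phase.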